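`C=N[CH-:3][NH+:7]=[CH2:2].C[CH3:6]`

You have four bonds to watch, C3-H6, C2-C6, C6-H6 and C2-N7, in this reaction: `C=N[CH-:3][NH+:7]=[CH2:2].C[CH3:6]>>C=N[CH2:3][NH:7][CH2:2][CH2:6]C`. A class here gathers steps in which the same bonds change; in this step a carbon-carbon bond forms, a carbon-hydrogen bond forms, a carbon-hydrogen bond breaks and a carbon-nitrogen double bond becomes a single bond; its fellow members are steps that start from two molecules, from a public data set, recomputed here. The class takes in which changing bonds share an atom and leaves out all else in a structure; in size the members go up to 9 non-hydrogen atoms.

What are the two molecules? One is an open chain of five non-hydrogen atoms: a methylene end, double-bonded to an unlabelled nitrogen, then C3, then N7, then C2. C3 bears one hydrogen and a formal negative charge. N7 bears one hydrogen and a formal positive charge. C2 is a methylene end, double-bonded to N7. The other molecule is ethane, and you can read its reacting atom straight off the drawing: C6 carries a methyl group and three hydrogens, and one of those hydrogens is H6.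

What has to happen between them? C6-H6 breaks and C3-H6 forms, which carries H6 from C6 to C3. C2-C6 forms as the new carbon-carbon bond, and C2-N7 drops to a single bond. And what do you find in the product? It is a neutral open chain. C3 bears two hydrogens, the former H6 among them, and N7 carries a propyl group made up of C2, C6 and the methyl group.

Geometries from B3LYP-D3(BJ)/def2-SVP; on them electronic energies in the gas phase, barriers from the separated molecules. 51.8 kcal/mol at B3LYP/def2-SVP, 46.4 kcal/mol at B3LYP-D3(BJ)/def2-SVP: this step's barrier moves by -5.4 kcal/mol between the two. Among the 54 steps of its class computed alike the median move is -5.5 kcal/mol; between -7.0 kcal/mol and -4.3 kcal/mol lie eight of ten: this step lies inside that span. For a next step computed alike expect the barrier at B3LYP-D3(BJ)/def2-SVP within 1.5 kcal/mol of its barrier at B3LYP/def2-SVP plus the class's median: the sum lay that near in eight of ten or more of the steps counted. This step's own barriers, 51.8 kcal/mol at B3LYP/def2-SVP and 46.4 kcal/mol at B3LYP-D3(BJ)/def2-SVP, differ by 5.4 kcal/mol; once the median is added the distance is 0.1 kcal/mol (the sum: 46.3 kcal/mol): within the allowance. This step belongs to the 54 steps counted.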